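How high is the barrier of this step, when one saddle point seems to carry several different numbers?

The bonds to be made and broken can be read from the drawing, `[F:8][C:1][Cl:3].Brc1ccc([SiH3:5])cc1>>Brc1ccc([SiH2:5][C@H:1]([F:8])[Cl:3])cc1`: C1-Si5 forms, C1-H5 forms, and Si5-H5 breaks. Atom C1 starts out carrying only F8 and Cl3, and it ends up carrying those two atoms along with Si5 and the former H5. Atom Si5 stays on the bromine-bearing ring and hands H5 over to C1.

The step drawn here, read from left to right, is an insertion of a singlet carbene into the Si-H bond of a hydrosilane.

Between the two partners and the product lies a saddle point, and your question is about its height. How high does that saddle point stand above the complex of the two partners? Which kind of energy is being quoted when somebody names that height? And which way does the number move as we pass from one kind of energy to the next? We start with the bare electronic energy and walk along the kinds one at a time, keeping the same saddle point and the same two ends in view.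

One convention for all that comes: the level is ωB97M-V/def2-TZVP//B3LYP-D3(BJ)/def2-SVP in the gas phase, the energies are given in electronic energy and a barrier is counted from the complex of the two partners, unless something else is named. The calculation finds a barrier of 12.2 kcal/mol at ωB97M-V/def2-TZVP//B3LYP-D3(BJ)/def2-SVP in the gas phase, in electronic energy, above the complex of the two partners.

Now the vibrations of the molecules enter the count, one term at a time. Zero-point energy is the next term, and with it the step has a barrier of 12.6 kcal/mol at ωB97M-V/def2-TZVP//B3LYP-D3(BJ)/def2-SVP in the gas phase, in electronic energy with zero-point energy, above the complex of the two partners. Next stands enthalpy, with a barrier of 11.6 kcal/mol at ωB97M-V/def2-TZVP//B3LYP-D3(BJ)/def2-SVP in the gas phase, in enthalpy, above the complex of the two partners. At B3LYP-D3(BJ)/def2-SVP in the gas phase, enthalpy in place of electronic energy moves the barrier, counted from the complex of the two partners, by 0.6 kcal/mol: the two values count as about the same.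

What comes next is the quantity that enters the rate constant of a step: the height of the saddle point with the entropy term counted beside the heat term.

The plain harmonic treatment gives a barrier of 16.4 kcal/mol at ωB97M-V/def2-TZVP//B3LYP-D3(BJ)/def2-SVP in the gas phase, in free energy (harmonic, 1 atm), above the complex of the two partners. At B3LYP-D3(BJ)/def2-SVP in the gas phase, free energy (harmonic, 1 atm) in place of electronic energy raises the barrier, counted from the complex of the two partners, by 4.2 kcal/mol. The treatment of the low modes comes next, and there the step carries a barrier of 14.5 kcal/mol at ωB97M-V/def2-TZVP//B3LYP-D3(BJ)/def2-SVP in the gas phase, in free energy (low modes after Grimme, 1 atm), above the complex of the two partners. At B3LYP-D3(BJ)/def2-SVP in the gas phase, free energy (low modes after Grimme, 1 atm) in place of electronic energy raises the barrier, counted from the complex of the two partners, by 2.3 kcal/mol.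

One choice remains, the standard state. With the harmonic treatment the step shows a barrier of 16.4 kcal/mol at ωB97M-V/def2-TZVP//B3LYP-D3(BJ)/def2-SVP in the gas phase, in free energy (harmonic, 1 M), above the complex of the two partners. With the low modes treated as before, the step shows a barrier of 14.5 kcal/mol at ωB97M-V/def2-TZVP//B3LYP-D3(BJ)/def2-SVP in the gas phase, in free energy (low modes after Grimme, 1 M), above the complex of the two partners.

Now to where the step leads, the product `F[C@H](Cl)[SiH2]c1ccc(Br)cc1`. The step has a -68.4 kcal/mol reaction energy at B3LYP-D3(BJ)/def2-SVP in the gas phase, in electronic energy, between the minima at the two ends of the path. The path shows a -67.8 kcal/mol reaction energy at ωB97M-V/def2-TZVP//B3LYP-D3(BJ)/def2-SVP in the gas phase, in electronic energy, between the minima at the two ends of the path.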